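`CCC(=O)[C:2]1=[CH:8][CH:5]=[CH:9][CH2:3][S:1]1`

We have a propanoyl group on C2, the ring carbon bonded to sulfur, and a methylene, C3, on the other side of sulfur: `CCC(=O)[C:2]1=[CH:8][CH:5]=[CH:9][CH2:3][S:1]1>>CCC(=O)[C:2](/[CH:8]=[CH:5]\[CH:9]=[CH2:3])=[S:1]`. The ring as drawn has six atoms, one of them sulfur. C2 carries a double bond to C8, and C5 carries a double bond to C9. The ketone carbon of the propanoyl group stands directly on C2.

As drawn, from left to right, this step is a six-electron ring opening of a 2H-thiopyran, in which the bond from sulfur to the saturated ring carbon breaks, to an open-chain thiocarbonyl compound with a cis middle double bond.

Let us write out on the board what moves. S1-C3 breaks. S1-C2 rises to a double bond. C3-C9 rises to a double bond, and C5-C8 rises to a double bond. C9-C5 drops to a single bond, and C8-C2 drops to a single bond. In the open chain, C2 keeps the propanoyl group and C3 is a methylene end.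

Before any number, we go through how a forecaster argued from these structures alone. The forecaster reasoned that the energy balance should turn on trading a carbon-sulfur sigma bond for a carbon-sulfur pi bond. It reasoned that a pi bond to sulfur should be weak beside the sigma bond it replaces, so the open thione should lie above the closed ring. The forecaster expected some relief in the product, where the new thiocarbonyl should gain from delocalization into the ketone and the diene. It judged that the propanoyl group should already give the ring part of that benefit. The forecaster concluded that the opening should remain uphill on balance. The forecaster reasoned that this uphill balance should push the saddle point above the product.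

Now we ask how high the pass stands. What follows is electronic energy at ωB97M-V/def2-TZVP on geometries from B3LYP-D3(BJ)/def2-SVP in the gas phase, with each barrier counted from the reactant at its lowest located minimum, wherever nothing else is named. The calculation arrives at a barrier of 33.2 kcal/mol at ωB97M-V/def2-TZVP//B3LYP-D3(BJ)/def2-SVP in the gas phase, in electronic energy, above the reactant at its lowest located minimum. As to the height of the pass, the blind forecast of 31.0 kcal/mol for the barrier in electronic energy above the reactant at its lowest located minimum at ωB97M-V/def2-TZVP//B3LYP-D3(BJ)/def2-SVP in the gas phase came out 2.2 kcal/mol too low.

Next we leave the structures as they stand on the board and change only the method behind the energy. One set of structures, the saddle point and the minima on both sides as optimised at B3LYP-D3(BJ)/def2-SVP, gives a barrier in electronic energy above the reactant at its lowest located minimum in the gas phase of 26.2 kcal/mol at B3LYP-D3(BJ)/def2-SVP, 26.0 kcal/mol at B3LYP-D3(BJ)/def2-TZVP, 32.4 kcal/mol at M06-2X/6-31G(d), 31.3 kcal/mol at PBE0-D3(BJ)/def2-TZVP and 33.2 kcal/mol at ωB97M-V/def2-TZVP. Staying with one functional, with B3LYP-D3(BJ)/def2-SVP as the reference, B3LYP-D3(BJ)/def2-TZVP//B3LYP-D3(BJ)/def2-SVP moves the barrier, counted from the reactant at its lowest located minimum, by no more than 0.2 kcal/mol, in electronic energy in the gas phase: the two values count as about the same. Turning to another functional, with B3LYP-D3(BJ)/def2-SVP as the reference, M06-2X/6-31G(d)//B3LYP-D3(BJ)/def2-SVP gives a barrier, counted from the reactant at its lowest located minimum, that is 6.2 kcal/mol higher, in electronic energy in the gas phase. The third comparison runs the same way: with B3LYP-D3(BJ)/def2-SVP as the reference, PBE0-D3(BJ)/def2-TZVP//B3LYP-D3(BJ)/def2-SVP gives a barrier, counted from the reactant at its lowest located minimum, that is 5.1 kcal/mol higher, in electronic energy in the gas phase.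

Last come four further comparisons, which we take one at a time. For the first of them, the barrier, counted from the reactant at its lowest located minimum, moves by 0.6 kcal/mol on the way from the gas phase into a conductor-like polarizable continuum model of acetonitrile, at B3LYP-D3(BJ)/def2-SVP, in electronic energy: the two values count as about the same. Keeping that solvent and changing the model, the barrier, counted from the reactant at its lowest located minimum, moves by 0.6 kcal/mol on the way from the gas phase into the SMD (solvation model based on density) continuum model of acetonitrile, at B3LYP-D3(BJ)/def2-SVP, in electronic energy: the two values count as about the same. A second solvent comes next, and the barrier, counted from the reactant at its lowest located minimum, moves by 0.3 kcal/mol on the way from the gas phase into a conductor-like polarizable continuum model of toluene, at B3LYP-D3(BJ)/def2-SVP, in electronic energy: the two values count as about the same. Its other model completes the set: the barrier, counted from the reactant at its lowest located minimum, moves by 0.3 kcal/mol on the way from the gas phase into the SMD (solvation model based on density) continuum model of toluene, at B3LYP-D3(BJ)/def2-SVP, in electronic energy: the two values count as about the same.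

That leaves the place where the step leads, the open thione. The path carries a 27.3 kcal/mol reaction energy at ωB97M-V/def2-TZVP//B3LYP-D3(BJ)/def2-SVP in the gas phase, in electronic energy, between the minima at the two ends of the path. The geometry's own level gives a 21.8 kcal/mol reaction energy at B3LYP-D3(BJ)/def2-SVP in the gas phase, in electronic energy, between the minima at the two ends of the path. The step has a 22.8 kcal/mol reaction energy at ωB97M-V/def2-TZVP//B3LYP-D3(BJ)/def2-SVP in the gas phase, in electronic energy, between the reactant and the product, each at its lowest located minimum. The blind forecast of 13.0 kcal/mol for the reaction energy in electronic energy between the reactant and the product, each at its lowest located minimum at ωB97M-V/def2-TZVP//B3LYP-D3(BJ)/def2-SVP in the gas phase came out 9.8 kcal/mol too low.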